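Seeing `CC(=O)NC#CN` beside `[H]/N=C(\[C-]=[NH2+])C(C)=O`, the forecaster pictured the acetyl group hopping from the amide nitrogen to the neighbouring alkyne carbon. The forecaster thought that the acyl carbon would ride across the bond between those two atoms through a three-membered arrangement, bound both to the nitrogen it leaves and to the carbon it reaches. For my own bookkeeping, the labelled reaction is `C[C:4](=O)[NH:7][C:2]#[C:6][NH2:9]>>[H]/[N:7]=[C:2](\[C-:6]=[NH2+:9])[C:4](C)=O`. As drawn, C4-C2 forms and N7-C4 breaks. N7, C2 and C4 make the three-membered ring at the saddle point, and C6 and N9 sit outside it.

On the height of the climb, the forecaster reasoned that the terminal amino group would push electron density through the alkyne and make the receiving carbon nucleophilic toward the carbonyl carbon. It reasoned that this push should make the migration feasible. Against the step, the forecaster thought the amide conjugation would have to be given up, the linear alkyne would have to bend, and a charge-separated product should be costly without a surrounding medium. Its guessed barrier was expected to reflect both sides of that ledger.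

On geometry, the forecaster pictured a bridged acyl carbon with two partial bonds. It expected the forming bond to be the longer of the two. The forecaster judged that making and breaking would be about equally advanced, and it concluded that the saddle point should sit in the middle of the path.

Now the computed geometry, starting with the new bond. The optimised saddle point has C4-C2 at 1.60 Å at the transition state, and the path ends with C4-C2 at 1.53 Å at the product end of the path. The blind forecast of 1.85 Å for C4-C2 at the transition state was 0.25 Å too long. The bond being given up starts with N7-C4 at 1.40 Å at the reactant end of the path and the saddle point shows N7-C4 at 1.71 Å at the transition state. For this one, the forecast of 1.68 Å for N7-C4 was 0.03 Å too short, which counts as a hit.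

Next question: how far has each bond come? A convention to note: by bond order is meant the Wiberg bond order in the IAO basis, by charge the IAO charge, at B3LYP-D3(BJ)/def2-SVP. The calculation finds a C4-C2 bond order of 0.65 at the transition state and an N7-C4 bond order of 0.55. In terms of progress, C4-C2 has covered 69% of the way to its product bond order, and N7-C4 has covered 52% of the way to its product bond order. On average the two forming and breaking bonds stand at 60% of their change in bond order. On where that puts the saddle point along the path: the blind forecast that the transition state would be central does not hold: the saddle point is late.

The atoms outside the ring take part too, with an N9-C6 bond order of 1.49 at the transition state and a C2-C6 bond order of 1.72.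

Finally the energy. Convention for these notes: barriers are counted from the minimum at the reactant end of the path; unless something else is named they are given in electronic energy, in the gas phase, at ωB97M-V/def2-TZVP//B3LYP-D3(BJ)/def2-SVP. Between the two ends the path has a 16.7 kcal/mol reaction energy in electronic energy between the minima at the two ends of the path at ωB97M-V/def2-TZVP//B3LYP-D3(BJ)/def2-SVP in the gas phase. Across the three functionals, the barrier in electronic energy above the minimum at the reactant end of the path in the gas phase, always with the saddle point and the minima on both sides as optimised at B3LYP-D3(BJ)/def2-SVP, comes to 53.9 kcal/mol at B3LYP-D3(BJ)/def2-SVP, 58.9 kcal/mol at M06-2X/def2-TZVP and 55.8 kcal/mol at ωB97M-V/def2-TZVP. The blind forecast of 33.0 kcal/mol for the barrier in electronic energy above the minimum at the reactant end of the path at ωB97M-V/def2-TZVP//B3LYP-D3(BJ)/def2-SVP in the gas phase was 22.8 kcal/mol too low.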